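My notes quote several barriers for one saddle point, so which number is the barrier of this step?

Let us begin with the bonds. Two new bonds have to be made in `Cl[C:7]1=[CH:5]C[CH:1]=[CH:6]1.CC/[CH:4]=[N:9]/C>>CC[C@H:4]1[C@H:5]2C[C@H:1]([CH:6]=[C:7]2Cl)[N:9]1C`: C5-C4 and C1-N9. C4-N9 drops to a single bond, C5-C7 drops to a single bond and C6-C1 drops to a single bond, and C7-C6 rises to a double bond. C5 and C1 are the two ends of the diene, which lies inside a five-membered ring with the chlorine on C7. C4 carries the ethyl group and N9 the methyl group. As drawn, from left to right, this step is a hetero-Diels-Alder reaction of a diene with a heterodienophile. At the transition state the reacting atoms form a ring of six atoms, and the shape is exo.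

Now the open questions. How high is this one saddle point? How far does its figure move from one kind of energy to the next? What do other levels of theory give on the same geometries, and what does a solvent continuum do? Where does the step end?

Fix one starting point: the setting, unless another is named: electronic energy, ωB97M-V/def2-TZVP//B3LYP-D3(BJ)/def2-SVP, the gas phase, with a barrier measured from the separated molecules. There the saddle point shows a barrier of 23.9 kcal/mol at ωB97M-V/def2-TZVP//B3LYP-D3(BJ)/def2-SVP in the gas phase, in electronic energy, above the separated molecules.

Zero-point energy is the next rung of the ladder, and with it the calculation gives a barrier of 26.1 kcal/mol at ωB97M-V/def2-TZVP//B3LYP-D3(BJ)/def2-SVP in the gas phase, in electronic energy with zero-point energy, above the separated molecules. Enthalpy comes to a barrier of 25.3 kcal/mol at ωB97M-V/def2-TZVP//B3LYP-D3(BJ)/def2-SVP in the gas phase, in enthalpy, above the separated molecules. Free energy brings a barrier of 39.5 kcal/mol at ωB97M-V/def2-TZVP//B3LYP-D3(BJ)/def2-SVP in the gas phase, in free energy (harmonic, 1 atm), above the separated molecules. The treatment of low modes after Grimme gives each vibration an entropy between that of a harmonic oscillator and that of a free rotor, nearer the rotor the softer the vibration, and it keeps zero-point energy and enthalpy harmonic. Applied to this saddle point, it yields a barrier of 40.0 kcal/mol at ωB97M-V/def2-TZVP//B3LYP-D3(BJ)/def2-SVP in the gas phase, in free energy (low modes after Grimme, 1 atm), above the separated molecules. Changing the standard state leads to a barrier of 37.7 kcal/mol at ωB97M-V/def2-TZVP//B3LYP-D3(BJ)/def2-SVP in the gas phase, in free energy (harmonic, 1 M), above the separated molecules. The same change with the Grimme treatment leads to a barrier of 38.1 kcal/mol at ωB97M-V/def2-TZVP//B3LYP-D3(BJ)/def2-SVP in the gas phase, in free energy (low modes after Grimme, 1 M), above the separated molecules.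

Now for the level of theory. Keeping the structures of the saddle point and of the minima on both sides as B3LYP-D3(BJ)/def2-SVP gave them, the barrier in electronic energy above the separated molecules in the gas phase is 19.3 kcal/mol at B3LYP-D3(BJ)/def2-SVP, 23.4 kcal/mol at B3LYP-D3(BJ)/def2-TZVP, 20.4 kcal/mol at M06-2X/6-31G(d), 19.7 kcal/mol at PBE0-D3(BJ)/def2-TZVP and 23.9 kcal/mol at ωB97M-V/def2-TZVP. Each level can also be read as a shift. With B3LYP-D3(BJ)/def2-SVP as the reference, B3LYP-D3(BJ)/def2-TZVP//B3LYP-D3(BJ)/def2-SVP gives a barrier, counted from the separated molecules, that is 4.1 kcal/mol higher, in electronic energy in the gas phase. Next, with B3LYP-D3(BJ)/def2-SVP as the reference, M06-2X/6-31G(d)//B3LYP-D3(BJ)/def2-SVP gives a barrier, counted from the separated molecules, that is 1.1 kcal/mol higher, in electronic energy in the gas phase. Then, with B3LYP-D3(BJ)/def2-SVP as the reference, PBE0-D3(BJ)/def2-TZVP//B3LYP-D3(BJ)/def2-SVP moves the barrier, counted from the separated molecules, by no more than 0.4 kcal/mol, in electronic energy in the gas phase: the two values count as about the same.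

Solvent continua come last, four of them. To begin, at B3LYP-D3(BJ)/def2-SVP, in electronic energy, a conductor-like polarizable continuum model of acetonitrile in place of the gas phase raises the barrier, counted from the separated molecules, by 1.5 kcal/mol. Then, at B3LYP-D3(BJ)/def2-SVP, in electronic energy, the SMD (solvation model based on density) continuum model of acetonitrile in place of the gas phase raises the barrier, counted from the separated molecules, by 2.0 kcal/mol. Next, at B3LYP-D3(BJ)/def2-SVP, in electronic energy, a conductor-like polarizable continuum model of toluene in place of the gas phase moves the barrier, counted from the separated molecules, by 0.8 kcal/mol: the two values count as about the same. Last among them, at B3LYP-D3(BJ)/def2-SVP, in electronic energy, the SMD (solvation model based on density) continuum model of toluene in place of the gas phase raises the barrier, counted from the separated molecules, by 1.7 kcal/mol.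

Where does the step lead? It ends with a -11.9 kcal/mol reaction energy at B3LYP-D3(BJ)/def2-SVP in the gas phase, in electronic energy, between the minima at the two ends of the path. It also carries a -14.7 kcal/mol reaction energy at ωB97M-V/def2-TZVP//B3LYP-D3(BJ)/def2-SVP in the gas phase, in electronic energy, between the minima at the two ends of the path.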